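`COC(=O)C[C:3]#[N+:5][S-:7].C[CH:2]=[CH2:8]>>COC(=O)C[C:3]1=[N:5][S:7][C@H:2](C)[CH2:8]1`

`COC(=O)C[C:3]#[N+:5][S-:7].CO[CH:2]=[CH2:8]>>COC(=O)C[C:3]1=[N:5][S:7][C@@H:2](OC)[CH2:8]1`

The pair shown is made of two reactions of a single class: from left to right as drawn, a 1,3-dipolar cycloaddition of a nitrile sulfide to an alkene each time.

The single change between the two structures is the group on C2: a methyl group in the methyl member, a methoxy group in the methoxy member. The left-hand side of each reaction holds two separate molecules. One is the same nitrile sulfide in both members, a chain of C3, N5 and S7 with a positive formal charge on N5 and a negative one on S7, and with a methylene bearing a methyl ester group on C3. The other is an alkene with a double bond between C2 and C8, where C8 is a terminal methylene end. The right-hand side holds a single molecule, with a five-membered ring of C3, N5, S7, C2 and C8. Two new bonds close this ring: C3-C8 forms and S7-C2 forms. C3-N5, triple on the left-hand side, is double on the right-hand side, and C8-C2 drops to a single bond. The formal charges on N5 and S7 are gone, and no two bonded atoms are separated. On each side the varied group sits directly on an atom whose bonds change: on the alkene carbon C2 at the left, and on the ring carbon C2, bonded to S7 and C8, at the right.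

The reaction energies compared are electronic ones, from the single level B3LYP-D3(BJ)/def2-SVP; which member has the lower, that is the more negative, reaction energy is said only for differences above 1.0 kcal/mol; the structures of reactants and products were optimised once, in the gas phase, and both media use them; for both members the reaction energy is taken between the separate, relaxed molecules of the two sides, right-hand side less left-hand side.

In the gas phase the methyl member shows a reaction energy of -49.0 kcal/mol, the methoxy member one of -45.9 kcal/mol; the difference comes to 3.1 kcal/mol, and the lower value belongs to the methyl member.

In a conductor-like polarizable continuum model of toluene the reaction energy of the methyl member is -47.5 kcal/mol and that of the methoxy member -44.2 kcal/mol; the two differ by 3.3 kcal/mol, with the methyl member the lower.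

Run the methoxy member's reaction forwards and the methyl member's backwards, on paper: the energy of that exchange is the methoxy member's reaction energy less the methyl member's.

Between the gas phase and the conductor-like model of toluene the shifts in reaction energy are +1.5 kcal/mol for the methyl member, +1.7 kcal/mol for the methoxy member; that takes the difference from +3.1 kcal/mol to +3.3 kcal/mol: a change of 0.2 kcal/mol.

The count for this class covers 1,131 pairs built from 621 reactions: by size, reaction energies shift by 1.4 kcal/mol in the median and differences change by 0.4 kcal/mol; eight in ten differences change by no more than 0.8 kcal/mol; a lower member is named in the gas phase in 879 pairs; in the conductor-like model of toluene that member stays lower in 854, gives way in 1, and the call is too close in 24; this pair is part of that count.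

Given a further pair from this class, the difference in the gas phase serves as the estimate in the conductor-like model of toluene, to within 0.8 kcal/mol eight times out of ten; in 854 of the 879 ranked pairs the lower member stays the same; single reaction energies are shifted at least twice as much, 1.4 kcal/mol against 0.4 kcal/mol in the median; the accuracy of the continuum model is not what these counts test.

Carried over unchanged, this pair's difference would be off by 0.2 kcal/mol, within the 0.8 kcal/mol allowed; and the methyl member keeps the lower reaction energy from the gas phase to the conductor-like model of toluene.

How often such an estimate holds was counted on some computed cases of the class; for further cases it may hold less often.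

On the same geometries the more reliable ωB97M-V/def2-TZVP gives gas-phase reaction energies of -55.9 kcal/mol for the methyl member and -53.5 kcal/mol for the methoxy member.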